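`[OH+]=[C:6]([CH:9]=[CH2:4])[C:1](c1ccco1)=[CH2:7]`

One bond has to be made in this step, C4-C7, and none has to break outright. Two drawn carbon-carbon double bonds give way to it: C4-C9 drops to a single bond, and C1-C7 drops to a single bond. The bond from C6 to oxygen also drops to a single bond, and C1-C6 rises to a double bond.

What do these bonds belong to? The reactant, `[OH+]=[C:6]([CH:9]=[CH2:4])[C:1](c1ccco1)=[CH2:7]`, is an open chain of five carbons running C4, C9, C6, C1, C7, with a double bond at each end. C6 stands in the middle of the chain and carries the oxygen, which bears the formal positive charge. C1 carries the furan ring.

What does the new bond do to that chain? C4 and C7 are its two ends, so joining them closes the chain on itself. The product, `O[C:6]1=[C:1](c2ccco2)[CH2:7][CH2:4][CH+:9]1`, has a ring of five carbons. Its positive charge is drawn on C9, C6 now bears a hydroxyl group, and the furan ring stays on C1.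

The drawn structures leave three things open. How high is the barrier between them, where on the path does the transition state lie, and in how many stages does the path run? For the heights, barriers are counted from the minimum at the reactant end of the path; unless something else is named they are given in electronic energy, in the gas phase, at B3LYP-D3(BJ)/def2-SVP. By bond order is meant the Wiberg bond order in the IAO basis.

Of the bonds named above, only C4-C7 is new, so the distance between its two atoms is what to follow along the path.

How high is the barrier? The place to look is the saddle point, with the gap between the two chain ends in view: at 38% of the stretch of the path in which the bonds change the electronic energy at B3LYP-D3(BJ)/def2-SVP in the gas phase is 7.4 kcal/mol above the minimum at the reactant end of the path, with C4-C7 at 2.35 Å (bond order 0.33). The step faces a 7.4 kcal/mol barrier in electronic energy above the minimum at the reactant end of the path at B3LYP-D3(BJ)/def2-SVP in the gas phase. Beside it stands a 9.5 kcal/mol barrier in electronic energy above the minimum at the reactant end of the path at ωB97M-V/def2-TZVP//B3LYP-D3(BJ)/def2-SVP in the gas phase.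

Where does that saddle point lie? The transition state lies at 38% of the stretch of the path in which the bonds change, and judged by how far the bond changes have come, the transition state is early.

In how many stages does the path run beyond it? The path runs in one stage. The new bond is the one to keep watching on the far side of the saddle point: C4-C7 reaches half of its change at 53% of the stretch of the path in which the bonds change.

What remains is the product end of the stretch, where the ring of five carbons takes shape, and the same pair of atoms is the one to look at: at 97% of the stretch of the path in which the bonds change the electronic energy at B3LYP-D3(BJ)/def2-SVP in the gas phase is 22.7 kcal/mol below the minimum at the reactant end of the path, with C4-C7 at 1.63 Å (bond order 0.94).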